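I start with the drawing: `[CH3:7][OH:1].COC(OC)C(C)(C)[CH:3]=[O:8]>>[CH2:7]=[O:1].COC(OC)C(C)(C)[CH2:3][OH:8]`. C3 is an aldehyde carbon. It carries O8 and one hydrogen, and its other neighbour is a quaternary carbon with two methyl groups and a carbon bearing two methoxy groups. C7 is the carbon of the small alcohol. It carries O1 and three hydrogens, one of them H7, and O1 carries H1. I read the changes across the arrow. H7-C7 and O1-H1 break. H7-C3 and H1-O8 form. C7-O1 rises to a double bond, and C3-O8 drops to a single bond.

The step drawn here, read from left to right, is an uncatalysed transfer of two hydrogens from an alcohol to a carbonyl group.

I take the reasoning of a forecaster who had only the structures. The forecaster reasoned that formaldehyde would be the least stabilized carbonyl compound. It reasoned that the groups on the branched aldehyde would stabilize its carbonyl relative to formaldehyde. The forecaster concluded that the step would be uphill. The forecaster judged that moving a hydride between two carbon centres would be intrinsically expensive. It also reasoned that an uphill step would push the transition state later and higher.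

Now I want the barrier. I fix my convention first: unless something else is named, an energy here is an electronic energy at ωB97M-V/def2-TZVP on geometries from B3LYP-D3(BJ)/def2-SVP in the gas phase, and a barrier is counted from the separated molecules. In the calculation the saddle point carries a barrier of 29.1 kcal/mol in electronic energy above the separated molecules at ωB97M-V/def2-TZVP//B3LYP-D3(BJ)/def2-SVP in the gas phase. The blind forecast of 43.0 kcal/mol for the barrier in electronic energy above the separated molecules at ωB97M-V/def2-TZVP//B3LYP-D3(BJ)/def2-SVP in the gas phase lies 13.9 kcal/mol over the calculated value.

I walk through the kinds of energy, one at a time. Zero-point energy comes first, and I read a barrier of 27.5 kcal/mol in electronic energy with zero-point energy above the separated molecules at ωB97M-V/def2-TZVP//B3LYP-D3(BJ)/def2-SVP in the gas phase. The enthalpy of activation is the heat content of the saddle point minus that of the starting molecules, with zero-point and thermal energy included. Next I write down a barrier of 26.0 kcal/mol in enthalpy above the separated molecules at ωB97M-V/def2-TZVP//B3LYP-D3(BJ)/def2-SVP in the gas phase. The free energy brings a barrier of 41.2 kcal/mol in free energy (harmonic, 1 atm) above the separated molecules at ωB97M-V/def2-TZVP//B3LYP-D3(BJ)/def2-SVP in the gas phase. The low modes come next, with a barrier of 40.7 kcal/mol in free energy (low modes after Grimme, 1 atm) above the separated molecules at ωB97M-V/def2-TZVP//B3LYP-D3(BJ)/def2-SVP in the gas phase. The other standard state gives a barrier of 39.3 kcal/mol in free energy (harmonic, 1 M) above the separated molecules at ωB97M-V/def2-TZVP//B3LYP-D3(BJ)/def2-SVP in the gas phase. With both changes in place I have a barrier of 38.8 kcal/mol in free energy (low modes after Grimme, 1 M) above the separated molecules at ωB97M-V/def2-TZVP//B3LYP-D3(BJ)/def2-SVP in the gas phase.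

Now I move the zero. The minimum at the reactant end of the path is the complex of the two partners. I take a barrier of 35.4 kcal/mol in electronic energy above the complex of the two partners at ωB97M-V/def2-TZVP//B3LYP-D3(BJ)/def2-SVP in the gas phase. For the heat content I note a barrier of 30.5 kcal/mol in enthalpy above the complex of the two partners at ωB97M-V/def2-TZVP//B3LYP-D3(BJ)/def2-SVP in the gas phase. The free energy gives a barrier of 34.8 kcal/mol in free energy (harmonic, 1 M) above the complex of the two partners at ωB97M-V/def2-TZVP//B3LYP-D3(BJ)/def2-SVP in the gas phase.

How far apart do the two zeros lie? Counted from the complex of the two partners the barrier in electronic energy at B3LYP-D3(BJ)/def2-SVP in the gas phase is 10.7 kcal/mol higher than counted from the separated molecules. One caution: in a basis of this size each partner borrows the other's basis functions once the two are close, which lowers the complex and the transition state by a few kcal/mol against the separated molecules (basis-set superposition).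

Now I turn to where the step leads. I write down a reaction energy in electronic energy between the separate, relaxed molecules of the two sides at ωB97M-V/def2-TZVP//B3LYP-D3(BJ)/def2-SVP in the gas phase that comes to 3.0 kcal/mol. The blind forecast of 7.0 kcal/mol for the reaction energy in electronic energy between the separate, relaxed molecules of the two sides at ωB97M-V/def2-TZVP//B3LYP-D3(BJ)/def2-SVP in the gas phase lies 4.0 kcal/mol over the calculated value. The path ends give a reaction energy in electronic energy between the minima at the two ends of the path at ωB97M-V/def2-TZVP//B3LYP-D3(BJ)/def2-SVP in the gas phase that comes to 5.6 kcal/mol. I also note a reaction energy in electronic energy between the minima at the two ends of the path at B3LYP-D3(BJ)/def2-SVP in the gas phase that comes to 6.2 kcal/mol.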